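The bonds to be made and broken are named by the atom labels of the reaction `Br[C:9](=[CH2:7])[CH:2]=[O:5].C1[CH:3]=[CH:1]1>>Br[C:9]1=[CH:2][O:5][C@@H:1]2C[C@@H:3]2[CH2:7]1`. The step drawn here, read from left to right, is a hetero-Diels-Alder reaction of a heterodiene with an alkene. Two bonds form, C7-C3 and O5-C1, and each joins one molecule to the other. No bond breaks as drawn; four further bonds change their order.

The heterodiene is `Br[C:9](=[CH2:7])[CH:2]=[O:5]`, an aldehyde with a bromine-bearing carbon next to the carbonyl group. Its reacting chain runs C7, C9, C2, O5. C7 is a methylene end, doubly bonded to C9. C9 carries the bromine atom and is singly bonded to C2, which bears one hydrogen and is doubly bonded to O5. The alkene is `C1[CH:3]=[CH:1]1`, cyclopropene, a ring of three carbons. C3 and C1 each bear one hydrogen and are doubly bonded to each other, and the third ring atom is an unlabelled methylene carbon.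

Within the heterodiene, C7-C9 drops to a single bond, C2-O5 drops to a single bond, and C9-C2 rises to a double bond. In the alkene, C3-C1 drops to a single bond. At the saddle point the reacting atoms form a ring of six atoms, and the shape is exo.

The product `Br[C:9]1=[CH:2][O:5][C@@H:1]2C[C@@H:3]2[CH2:7]1` holds a new six-membered ring containing oxygen, fused along C3-C1 to the three-membered ring. C9 bears the bromine atom and the double bond to C2, O5 links C2 to C1, and C7 is a ring methylene group.

The geometries come from B3LYP-D3(BJ)/def2-SVP; the barriers, electronic energies in the gas phase, count from the separated molecules. +3.1 kcal/mol: by so much this step's barrier moves from B3LYP-D3(BJ)/def2-SVP, 8.0 kcal/mol, to B3LYP-D3(BJ)/def2-TZVP, 11.1 kcal/mol. That move has a median of +3.8 kcal/mol in its class (153 steps computed alike) and runs from +3.0 kcal/mol to +4.5 kcal/mol in eight of ten: this step lies inside that span. Add the class's median to a barrier at B3LYP-D3(BJ)/def2-SVP: in eight of ten or more of these steps the sum lay within 0.8 kcal/mol of the barrier at B3LYP-D3(BJ)/def2-TZVP; on a next step of the class allow for as much. Tried on this step: 11.8 kcal/mol expected, 11.1 kcal/mol found at B3LYP-D3(BJ)/def2-TZVP: off by 0.7 kcal/mol, inside the allowance.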